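In `CC(C)(C)C[C@@:9]1([Cl:3])[N:7]=[N:1]1>>CC(C)(C)C[C:9][Cl:3].[N:7]#[N:1]`, nothing new has to be made between atoms that start apart, and the bonds that have to be broken are C9-N7 and C9-N1. As drawn, from left to right, this step is a loss of dinitrogen from a diazirine to a carbene.

The reactant `CC(C)(C)C[C:9]1([Cl:3])[N:7]=[N:1]1` is a neutral molecule built around a three-membered ring of C9, N7 and N1. The ring holds one carbon and two nitrogens: N7 and N1 are joined to each other by a double bond, and each is joined to C9 by a single bond. Neither nitrogen bears a hydrogen or any other substituent. C9 bears two groups outside the ring: the chlorine Cl3 and a neopentyl group, attached through its methylene carbon. That methylene carbon carries two hydrogens and links C9 to a quaternary carbon with three methyl groups. C9 has four neighbours and no hydrogen, and the drawing places no formal charge on any atom.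

C9-N7 breaks and C9-N1 breaks, which opens the ring at both of its carbon-nitrogen bonds and detaches N7 and N1 as a pair still joined to each other. N7-N1, drawn double in the ring, is drawn triple in the free dinitrogen `N#N`. In the carbene `CC(C)(C)C[C:9][Cl:3]`, C9 now bears Cl3 and the methylene carbon as its two neighbours, and it stands in no ring. C9-Cl3 is drawn as a single line on both sides. The neopentyl group is drawn the same on both sides, and no hydrogen moves between atoms.

Electronic energies in the gas phase, barriers from the reactant at its lowest located minimum; both levels on geometries from B3LYP-D3(BJ)/def2-SVP. This step's barrier is 37.4 kcal/mol at M06-2X/def2-TZVP and 35.0 kcal/mol at ωB97M-V/def2-TZVP: it moves by -2.4 kcal/mol. The 56 steps of its class computed alike show -2.1 kcal/mol in the median for that change, eight of ten between -2.4 kcal/mol and -1.8 kcal/mol: this step lies at the lower edge of that span. In eight of ten or more of these steps the class's median, added to the barrier at M06-2X/def2-TZVP, gave the barrier at ωB97M-V/def2-TZVP to within 0.3 kcal/mol: on a next step of the class computed alike allow for that much. This step's own sum, 35.3 kcal/mol, misses its barrier at ωB97M-V/def2-TZVP by 0.3 kcal/mol: within the allowance; taken as it is, the barrier at M06-2X/def2-TZVP misses that at ωB97M-V/def2-TZVP by 2.4 kcal/mol; this step is one of the 56 steps counted.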